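On seeing `[CH2:8]=[N+:5](C)[N:6]([O-:3])[C:1](C)=O` and `C[C:1](=O)[CH2:8][N:5](C)[N:6]=[O:3]`, the forecaster thought of an acyl migration within one molecule. As drawn, the acetyl carbon C1 is bonded to N6, which carries the oxide O3. N6 is bonded to the cationic N5, and N5 holds the methylene carbon C8 by a double bond. In the product the C1-N6 bond is broken and the C8-C1 bond is formed.

What would the climb cost? The forecaster reasoned that C1 and C8 should both be electrophilic centres and that the two would pair poorly. It reasoned that the acetyl group would have to carry electron density along while the oxide-bearing nitrogen pushed it out. The forecaster pictured a compact arrangement of C1, N6, N5 and C8, and it expected awkward angles at the pivoting C1. The forecaster concluded that the barrier should be costly even for a step expected to release much energy.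

Where would the saddle point lie? The forecaster argued that the greater stability of the product should bring the transition state before bonding had gone a long way. It expected the old bond to be stretched but not severed, and it expected the new bond to be still rather long. The forecaster judged that the tight geometry would keep either bond close to its partner, so it guessed a central transition state.

Now the geometry of the optimised structures. The bond to be given up starts with C1-N6 at 1.41 Å at the reactant end of the path. At the saddle point the optimised structure has C1-N6 at 1.60 Å at the transition state. On this length, the forecast of 1.95 Å for C1-N6 was 0.35 Å too long.

The new bond comes next. The saddle point shows C8-C1 at 2.28 Å, and the path ends with C8-C1 at 1.54 Å at the product end of the path. The blind forecast of 2.15 Å for C8-C1 at the transition state was 0.13 Å too short, which counts as a hit.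

How high is the barrier? A word on conventions: unless something else is named, an energy here is an electronic energy at ωB97M-V/def2-TZVP on geometries from B3LYP-D3(BJ)/def2-SVP in the gas phase, and a barrier is counted from the minimum at the reactant end of the path. For the three levels, on the geometries optimised at B3LYP-D3(BJ)/def2-SVP, the saddle point's and those of the minima on both sides, the barrier in electronic energy above the minimum at the reactant end of the path in the gas phase comes to 25.0 kcal/mol at B3LYP-D3(BJ)/def2-SVP, 28.3 kcal/mol at M06-2X/def2-TZVP and 24.9 kcal/mol at ωB97M-V/def2-TZVP. As to the height, the blind forecast of 30.0 kcal/mol for the barrier in electronic energy above the minimum at the reactant end of the path at ωB97M-V/def2-TZVP//B3LYP-D3(BJ)/def2-SVP in the gas phase was 5.1 kcal/mol too high. The step as a whole comes with a -39.1 kcal/mol reaction energy in electronic energy between the minima at the two ends of the path at ωB97M-V/def2-TZVP//B3LYP-D3(BJ)/def2-SVP in the gas phase.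

How far have the bonds come at the top? For what follows, the charges are IAO charges and the bond orders are of Wiberg's kind, in the IAO basis, at B3LYP-D3(BJ)/def2-SVP. In the calculation, C8-C1 stands at 27% of its change in bond order at the transition state, and C1-N6 stands at 35% of its change in bond order. On average the two forming and breaking bonds stand at 31% of their change in bond order. Regarding the course of the path, along the path the bonds change in one stage, and along the path C8-C1 and C1-N6 change together. On the position of the saddle point, the blind forecast that the transition state would be central does not hold: this is an early transition state.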